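`CC(C)(C)[S-:5].C#C[CH2:2][Br:6]`

Two bonds are at stake: S5-C2 forms and C2-Br6 breaks. Nothing else in the drawn structures is touched.

The partners are the thiolate `CC(C)(C)[S-:5]` and the bromide `C#C[CH2:2][Br:6]`. S5 carries the formal negative charge and is bonded to a tert-butyl group. C2 is a methylene carbon. It holds Br6 on one side and the ethynyl group on the other. The products are the thioether `C#C[CH2:2][S:5]C(C)(C)C` and the free anion `[Br-:6]`, so the negative charge passes from sulfur to bromine as the step runs.

Several things are open. Does the exchange at C2 run through an intermediate, or in one go? Where on the way does the transition state lie? How high is it? And what do the two changing bonds look like in the middle of the path and at its end?

Two conventions are needed for the answers. On the bonds, by bond order is meant the Wiberg bond order in the IAO basis, by charge the IAO charge. On the energies, energies are given in electronic energy at B3LYP-D3(BJ)/ma-def2-SVP (with p functions on hydrogen) in a conductor-like polarizable continuum model of acetonitrile, unless something else is named, and a barrier is counted from the complex of the two partners; the geometries were optimised in that medium too.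

The shape of the path is the opening question, and in the calculation the path has a single stage. There is then one saddle point to locate.

Where does it lie? Along the computed path the transition state comes at 30% of the stretch of the path in which the bonds change. What does that position mean in terms of the bonds themselves? Judged by how far the bond changes have come, the transition state is early.

How high is the saddle point? The geometry's own method yields a barrier of 5.6 kcal/mol in electronic energy above the complex of the two partners at B3LYP-D3(BJ)/ma-def2-SVP (with p functions on hydrogen) in a conductor-like polarizable continuum model of acetonitrile. A second functional on the same geometry returns a barrier of 11.5 kcal/mol in electronic energy above the complex of the two partners at ωB97M-V/def2-TZVP//B3LYP-D3(BJ)/ma-def2-SVP (with p functions on hydrogen) in a conductor-like polarizable continuum model of acetonitrile.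

Now the bonds, each taken by itself. How far along must one go until each has covered the midpoint of its own change? For the bond to sulfur, S5-C2 reaches half of its change at 53% of the stretch of the path in which the bonds change. For the bond to bromine, C2-Br6 reaches half of its change at 38% of that stretch.

The middle of the stretch is the place to look at C2 with both of its heavy neighbours in view. What are the two distances there, what are the two bond orders, and where does the energy stand relative to the starting complex? The computed path shows that at 50% of the stretch of the path in which the bonds change the electronic energy at B3LYP-D3(BJ)/ma-def2-SVP (with p functions on hydrogen) in a conductor-like polarizable continuum model of acetonitrile is 2.7 kcal/mol above the complex of the two partners, with S5-C2 at 2.63 Å (bond order 0.47), C2-Br6 at 2.53 Å (0.32).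

What remains is the product end. The things to look at there are the sulfur-carbon distance in the thioether that is taking shape, the distance from C2 to the departing bromide, what is left of the bond order between them, and the energy of the whole arrangement against the complex from which the count began. Close to the end of the stretch, at 98% of that stretch the energy is -22.8 kcal/mol, with S5-C2 at 2.09 Å (bond order 0.88), C2-Br6 at 3.01 Å (0.04).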